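`c1ccc([C:9]#[N+:2][N-:4][C:8](C2OCCO2)=[CH2:5])cc1`

Read from the drawing alone, the reacting atoms carry two substituents: a phenyl ring stands on C9, and a dioxolane ring, joined through the carbon between its two oxygens, stands on C8. The step as drawn is `c1ccc([C:9]#[N+:2][N-:4][C:8](C2OCCO2)=[CH2:5])cc1>>c1ccc([C:9]2=[N:2][N:4]=[C:8](C3OCCO3)[CH2:5]2)cc1`. The step drawn here, read from left to right, is a 1,5-electrocyclisation of an N-vinyl nitrile imine. In the dioxolane ring, the carbon attached to C8 carries one hydrogen besides its two oxygens, and each oxygen is bonded to one of the two methylene carbons of the ring. The reactant is an open chain of five atoms, C9, N2, N4, C8 and C5, with the phenyl ring and the dioxolane ring as its branches. C9 is triply bonded to N2, which bears a positive formal charge. N4 bears the negative formal charge and is singly bonded to C8. N2 and N4 carry neither hydrogen nor substituent. C8 is doubly bonded to C5, a methylene end with two hydrogens. The product is a neutral molecule with no formal charges, and its central ring has five members, two of them adjacent nitrogens. One bond is new on the product side: C9-C5, which links the carbon bearing the phenyl ring to the methylene carbon. None of the bonds of the reactant is gone. C9-N2 drops to a double bond, C8-C5 drops to a single bond, and N4-C8 rises to a double bond. C9 has two neighbours in the reactant and three in the product. The energies are electronic, in the gas phase; one set of geometries, optimised at B3LYP-D3(BJ)/def2-SVP, serves both levels; by reaction energy is meant the difference between the reactant and the product, each at its lowest located minimum. From B3LYP/def2-SVP to B3LYP-D3(BJ)/def2-SVP this step's reaction energy goes from -36.8 kcal/mol to -37.5 kcal/mol; that is a shift of -0.7 kcal/mol. For this class (133 counted steps), shifts run from -2.1 kcal/mol to -0.7 kcal/mol in eight cases of ten, with a median of -1.5 kcal/mol; this step, one of those counted, lies at the upper end of that span. For a further step in this class, the estimate of the reaction energy at B3LYP-D3(BJ)/def2-SVP is the value at B3LYP/def2-SVP less 1.5 kcal/mol, with a margin of 0.8 kcal/mol (how far the span above reaches from its median); what the margin covers is the shift's spread among the counted steps, not the error of either level. Worked on this step, -36.8 kcal/mol less 1.5 kcal/mol makes -38.3 kcal/mol; the calculation at B3LYP-D3(BJ)/def2-SVP has -37.5 kcal/mol, 0.8 kcal/mol away, inside the margin. With the geometries unchanged, a better level, ωB97M-V/def2-TZVP, gives this step a reaction energy of -50.3 kcal/mol.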